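Start with what sits at the reacting atoms in `C[CH:2]=[O:1].C=[C:5]1C[CH:4]1[OH:3]>>C=[C:5](C[CH:4]=[O:3])[CH:2](C)[OH:1]`. On the left, C2 is the carbonyl carbon of acetaldehyde, with a methyl group and a hydrogen on it and O1 as its oxygen. The partner is a ring of three carbons: C5 carries an exocyclic methylene group, C4 carries a hydrogen and a hydroxyl group made up of O3 and H3, and an unlabelled ring methylene links C4 and C5. In this step a carbon-carbon bond forms, a hydrogen-oxygen bond forms, a carbon-carbon bond breaks, a hydrogen-oxygen bond breaks, a carbon-oxygen single bond becomes a double bond and a carbon-oxygen double bond becomes a single bond; the steps of its class, steps that start from two molecules, taken from a public data set and computed anew, all share this pattern of bonds between the same elements. The class takes in which changing bonds share an atom and leaves out all else in a structure; in size the members go up to 10 non-hydrogen atoms. C5-C4 is the ring bond between the two substituted carbons, and it breaks. C2-C5 forms, joining the carbonyl carbon of acetaldehyde to the ring carbon that carries the exocyclic methylene group. O3-H3 breaks and O1-H3 forms. H3 passes from the hydroxyl group of the ring partner to the oxygen of acetaldehyde. C4-O3 rises to a double bond, and C2-O1 drops to a single bond. At the saddle point C2, O1, H3, O3, C4 and C5 form a ring of six atoms. The product is an open chain: C2 now bears a hydroxyl group beside its methyl group and hydrogen, and C4 is now an aldehyde carbon. Both barriers count from the separated molecules, at B3LYP-D3(BJ)/def2-SVP, with geometries and harmonic frequencies of that level, as ideal gases at 298.15 K and 1 atm each; in this class two molecules meet at the saddle point. From electronic to Gibbs free energy a barrier adds three changes: zero-point energy, thermal enthalpy, and entropy times minus the temperature. In free energy the barrier of this step reads 32.3 kcal/mol, in electronic energy 18.5 kcal/mol: they differ by the correction, +13.8 kcal/mol. +14.2 kcal/mol is the entropy term by itself: where two molecules moved and turned freely, one unit does so at the saddle point, and the rest has become vibration. 109 of this class's steps give a median correction of +10.8 kcal/mol; their middle four fifths span +9.4 kcal/mol to +12.7 kcal/mol; the step told here lies over that range. The rule to carry over: electronic barrier plus 10.8 kcal/mol gives the barrier in free energy, within 1.9 kcal/mol for at least four in five counted steps. For this step the sum is 29.3 kcal/mol, the computed barrier 32.3 kcal/mol: a gap of 3.0 kcal/mol, outside the margin. This step's electronic barrier is better taken from ωB97M-V/def2-TZVP, which on the same geometries gives 28.3 kcal/mol.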